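Look at the groups around the reacting atoms in `C1COC(/[CH:4]=[CH:1]/[O:7][CH2:8][C:3]#[CH:9])O1>>C1COC([C@H:4]([CH:9]=[C:3]=[CH2:8])[CH:1]=[O:7])O1`. C4 carries a ring of five atoms, two of them oxygen. C4 is double-bonded to C1, and C1 holds O7. O7 bears C8, a methylene carbon. C8 is joined to C3, and C3 is triply bonded to C9, a terminal carbon with one hydrogen.

The step drawn here, read from left to right, is a propargyl Claisen-type [3,3]-sigmatropic rearrangement to an allene.

C4-C9 forms and O7-C8 breaks. C1-O7 rises to a double bond, C4-C1 drops to a single bond, C8-C3 rises to a double bond and C3-C9 drops from a triple to a double bond. The atoms C4, C1, O7, C8, C3 and C9 make up the ring of the transition state.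

The forecaster reasoned that the barrier would be set mainly by the cost of distorting the propargyl ether into the cyclic arrangement. It reasoned that bending the linear alkyne toward that ring would cost energy, so that a propargyl case should climb higher than its allyl counterpart. For the overall energy, the forecaster argued that gaining a strong carbon-oxygen double bond would pay for the step. It expected the trade of alkyne for allene and the loss of the conjugated vinyl ether to give some of that back. The net step should be downhill, but less so than an allyl case.

Now to the calculation. The level is ωB97M-V/def2-TZVP//B3LYP-D3(BJ)/def2-SVP in the gas phase and the energies are given in electronic energy, unless something else is named; a barrier is counted from the reactant at its lowest located minimum. The step carries a barrier in electronic energy above the reactant at its lowest located minimum at ωB97M-V/def2-TZVP//B3LYP-D3(BJ)/def2-SVP in the gas phase that comes to 31.0 kcal/mol. On that climb, the blind forecast of 30.0 kcal/mol for the barrier in electronic energy above the reactant at its lowest located minimum at ωB97M-V/def2-TZVP//B3LYP-D3(BJ)/def2-SVP in the gas phase came out 1.0 kcal/mol too low, which counts as a hit.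

The same geometries can be scored again by other methods. With the saddle point and the minima on both sides kept as optimised at B3LYP-D3(BJ)/def2-SVP, the barrier in electronic energy above the reactant at its lowest located minimum in the gas phase comes to 26.6 kcal/mol at B3LYP-D3(BJ)/def2-SVP, 25.4 kcal/mol at B3LYP-D3(BJ)/def2-TZVP, 30.9 kcal/mol at ωB97X-D/6-311+G(d,p), 32.8 kcal/mol at ωB97X-D/def2-SVP and 31.0 kcal/mol at ωB97M-V/def2-TZVP. Taking one method at a time, set against B3LYP-D3(BJ)/def2-SVP, B3LYP-D3(BJ)/def2-TZVP//B3LYP-D3(BJ)/def2-SVP lowers the barrier, counted from the reactant at its lowest located minimum, by 1.2 kcal/mol, both in electronic energy in the gas phase. In the opposite direction, set against B3LYP-D3(BJ)/def2-SVP, ωB97X-D/6-311+G(d,p)//B3LYP-D3(BJ)/def2-SVP raises the barrier, counted from the reactant at its lowest located minimum, by 4.3 kcal/mol, both in electronic energy in the gas phase. Likewise, set against B3LYP-D3(BJ)/def2-SVP, ωB97X-D/def2-SVP//B3LYP-D3(BJ)/def2-SVP raises the barrier, counted from the reactant at its lowest located minimum, by 6.2 kcal/mol, both in electronic energy in the gas phase.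

A continuum solvent comes in last. Going from the gas phase to a conductor-like polarizable continuum model of acetonitrile at B3LYP-D3(BJ)/def2-SVP, in electronic energy, moves the barrier, counted from the reactant at its lowest located minimum, by 0.5 kcal/mol, which counts as about the same. Changing the model for that solvent, going from the gas phase to the SMD (solvation model based on density) continuum model of acetonitrile at B3LYP-D3(BJ)/def2-SVP, in electronic energy, moves the barrier, counted from the reactant at its lowest located minimum, by 0.4 kcal/mol, which counts as about the same. A second solvent comes next: going from the gas phase to a conductor-like polarizable continuum model of toluene at B3LYP-D3(BJ)/def2-SVP, in electronic energy, moves the barrier, counted from the reactant at its lowest located minimum, by 0.3 kcal/mol, which counts as about the same. Changing its model too, going from the gas phase to the SMD (solvation model based on density) continuum model of toluene at B3LYP-D3(BJ)/def2-SVP, in electronic energy, moves the barrier, counted from the reactant at its lowest located minimum, by 0.0 kcal/mol, which counts as about the same.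

The path carries a -22.4 kcal/mol reaction energy in electronic energy between the minima at the two ends of the path at ωB97M-V/def2-TZVP//B3LYP-D3(BJ)/def2-SVP in the gas phase. The geometry's own method gives a -24.2 kcal/mol reaction energy in electronic energy between the minima at the two ends of the path at B3LYP-D3(BJ)/def2-SVP in the gas phase. The separate molecules show a -22.1 kcal/mol reaction energy in electronic energy between the separate, relaxed molecules of the two sides at ωB97M-V/def2-TZVP//B3LYP-D3(BJ)/def2-SVP in the gas phase. The blind forecast of -14.0 kcal/mol for the reaction energy in electronic energy between the separate, relaxed molecules of the two sides at ωB97M-V/def2-TZVP//B3LYP-D3(BJ)/def2-SVP in the gas phase came out 8.1 kcal/mol too high.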